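Notes to self on `CC/[CH:3]=[CH:6]\[O:1][CH2:4][CH:8]=[CH2:9]>>CC[C@@H:3]([CH2:9][CH:8]=[CH2:4])[CH:6]=[O:1]`. Start with what sits where in `CC/[CH:3]=[CH:6]\[O:1][CH2:4][CH:8]=[CH2:9]`. O1 is the ether oxygen, joined on one side to the vinyl carbon C6 and on the other to the methylene carbon C4. C6 is doubly bonded to C3, and C3 carries the ethyl group. C4 is joined to C8, which is doubly bonded to the unsubstituted methylene end C9. So the chain C3, C6, O1, C4, C8, C9 is six atoms long, with a double bond at either end and the carbon-oxygen single bond in the middle.

Reading across to `CC[C@@H:3]([CH2:9][CH:8]=[CH2:4])[CH:6]=[O:1]`: C3-C9 forms and O1-C4 breaks. C6-O1 rises to a double bond, giving the aldehyde group. C4-C8 rises to a double bond as well. C3-C6 drops to a single bond, and C8-C9 drops to a single bond. C3 ends up as the new stereocentre, bearing the ethyl group, the aldehyde carbon and the allyl chain. At the transition state the reacting atoms form a ring of six atoms, in a chair.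

What would one say from the structures alone? The forecaster expected a single pass over one transition state, with no intermediate on the way. The forecaster reasoned that the growing carbonyl and the allyl fragment would ease the loss of the carbon-oxygen bond, so the breaking should run ahead of the carbon-carbon bond making. For the height, the forecaster thought that the ethyl group would push the barrier up slightly, and it thought the compact chair would pull it back down somewhat. The forecaster argued that swapping an enol ether for a carbonyl should release much energy, so the transition state was expected to be early.

Now along the path. Conventions before anything else: energies are given in electronic energy at B3LYP-D3(BJ)/def2-SVP in the gas phase, unless something else is named, and a barrier is counted from the minimum at the reactant end of the path. Also, the charges are IAO charges and the bond orders are of Wiberg's kind, in the IAO basis.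

The place to look is the top of the profile, at the two sigma bonds of the ring: 39% into the stretch of the path in which the bonds change, the electronic energy at B3LYP-D3(BJ)/def2-SVP in the gas phase stands at 25.9 kcal/mol above the minimum at the reactant end of the path; C3-C9 is 2.39 Å long (bond order 0.29), O1-C4 is 1.93 Å long (0.43). For the climb itself, the calculation gives a barrier of 25.9 kcal/mol in electronic energy above the minimum at the reactant end of the path at B3LYP-D3(BJ)/def2-SVP in the gas phase. A single point on the same geometry yields a barrier of 31.1 kcal/mol in electronic energy above the minimum at the reactant end of the path at ωB97M-V/def2-TZVP//B3LYP-D3(BJ)/def2-SVP in the gas phase. On the height: the blind forecast of 29.0 kcal/mol for the barrier in electronic energy above the minimum at the reactant end of the path at B3LYP-D3(BJ)/def2-SVP in the gas phase lies 3.1 kcal/mol over the calculated value.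

Where does the transition state lie, judged by the bonds? The blind forecast that the transition state would be early does not hold: judged by how far the bond changes have come, the transition state is central.

Next question is the sequence of the two sigma bonds. O1-C4 is half changed at 37% of the stretch of the path in which the bonds change, and C3-C9 is half changed at 55% of that stretch. Regarding that sequence, the blind forecast that O1-C4 would change before C3-C9 along the path holds: along the path O1-C4 changes before C3-C9.

As for the number of stages, the forecast that the path would run in one stage holds: the path has a single stage.

Last, the product end, where the thing to check is what remains between O1 and C4 and what stands between C3 and C9: 98% into the stretch of the path in which the bonds change, the electronic energy at B3LYP-D3(BJ)/def2-SVP in the gas phase stands at 4.1 kcal/mol below the minimum at the reactant end of the path; C3-C9 is 1.66 Å long (bond order 0.89), O1-C4 is 2.47 Å long (0.04).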